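`Cl[C:3]([CH:6]=[C:1]=[O:9])=[O:8].COC(OC)[C:7](C)=[O:5]>>COC(OC)[C@@:7]1(C)[O:8][C:3](Cl)=[CH:6][C:1](=[O:9])[O:5]1`

`Cl[C:3]([CH:6]=[C:1]=[O:9])=[O:8].C[C:7](c1cc(F)cc(F)c1)=[O:5]>>C[C@:7]1(c2cc(F)cc(F)c2)[O:8][C:3](Cl)=[CH:6][C:1](=[O:9])[O:5]1`

One class holds both reactions shown: taken from left to right as drawn, either one is a [4+2] cycloaddition of an alpha-oxoketene with a carbonyl compound to a 1,3-dioxin-4-one.

Both reactions start from the same alpha-oxoketene, so that is the half of the scheme a synthetic chemist can read once. It is a chain of three carbons: C1 is the ketene carbon carrying O9, C6 is the middle carbon with its hydrogen, and C3 is the acid chloride carbon carrying chlorine and O8. Its partner on the left-hand side of each scheme is a methyl ketone, with C7 as the carbonyl carbon and O5 as its oxygen. On the right-hand side of each scheme there is one molecule, a six-membered ring with two oxygens in it. Going round that ring, the atoms are C7, O8, C3, C6, C1 and O5. The bond changes are the same in both members. Two new bonds form, O8-C7 and C1-O5, and no pair of atoms comes apart completely. O8-C3, C6-C1 and C7-O5 each drop to a single bond, while C3-C6 rises to a double bond. The one group changed is on C7: dimethoxymethyl in the dimethoxymethyl member, 3,5-difluorophenyl in the 3,5-difluorophenyl member. On the left-hand side it sits directly on the carbonyl carbon, an atom whose bonds change. On the right-hand side it sits on that same atom, now the ring carbon bonded to O5 and O8.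

Right-hand side less left-hand side, taken between the separate, relaxed molecules of the two sides: that is either member's reaction energy; structures are not part of the comparison: reactants and products are those optimised at B3LYP-D3(BJ)/def2-SVP for both levels; lower means more negative or less positive, and a lower member is named only where the two differ by more than 1.0 kcal/mol; neither the kind of energy nor the medium changes: each number is an electronic reaction energy in the gas phase.

At B3LYP-D3(BJ)/def2-SVP the reaction energy of the dimethoxymethyl member is -21.1 kcal/mol and that of the 3,5-difluorophenyl member -17.5 kcal/mol, so that the dimethoxymethyl member lies 3.6 kcal/mol lower.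

At B3LYP-D3(BJ)/def2-TZVP, -13.2 kcal/mol is computed as the reaction energy of the dimethoxymethyl member, -10.7 kcal/mol as that of the 3,5-difluorophenyl member; the difference comes to 2.5 kcal/mol, and the lower value belongs to the dimethoxymethyl member.

Run the 3,5-difluorophenyl member's reaction forwards and the dimethoxymethyl member's backwards, on paper: the energy of that exchange is the 3,5-difluorophenyl member's reaction energy less the dimethoxymethyl member's.

The shifts from B3LYP-D3(BJ)/def2-SVP to B3LYP-D3(BJ)/def2-TZVP are +7.9 kcal/mol (the dimethoxymethyl member) and +6.8 kcal/mol (the 3,5-difluorophenyl member); that takes the difference from +3.6 kcal/mol to +2.5 kcal/mol: a change of 1.1 kcal/mol.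

Within the class (824 counted pairs from 468 reactions), a pair's difference changes by a median of 0.5 kcal/mol, against 7.5 kcal/mol for a reaction energy alone, both as sizes; in eight pairs out of ten the change is 1.0 kcal/mol or less; ranking is possible at B3LYP-D3(BJ)/def2-SVP for 551 pairs: at B3LYP-D3(BJ)/def2-TZVP the ranking comes out the same in 502, opposite in none, too close to call in 49; this pair was itself counted.

Looking ahead to the next pair of this class, estimate the difference at B3LYP-D3(BJ)/def2-TZVP by the one at B3LYP-D3(BJ)/def2-SVP; eight times out of ten the two lie within 1.0 kcal/mol; the ranking is kept in 502 of 551 ranked pairs; one reaction energy alone shifts by 7.5 kcal/mol in the median, at least double the 0.5 kcal/mol of a difference; the counts compare one setting with the other and give no verdict on either level.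

In this pair the difference changes by 1.1 kcal/mol, outside the rule's 1.0 kcal/mol; at B3LYP-D3(BJ)/def2-SVP as at B3LYP-D3(BJ)/def2-TZVP, the lower reaction energy belongs to the dimethoxymethyl member.

How often such an estimate holds was counted on some computed cases of the class; for further cases it may hold less often.

For steps of this kind the more reliable ωB97M-V/def2-TZVP puts the reaction energy about 6 kcal/mol lower than B3LYP-D3(BJ)/def2-TZVP does.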